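The step is `[Au+:3]<-1(<-[P:1](c2ccccc2)(c2ccccc2)c2ccccc2)<-[C:5](#[C:4]1C)c1c(nnc(c1)-c1cc(-c2c3cnccc3ccc2)nn1CC)[NH2:2]>>[Au:3]([C:5]1=[C:4](C)[NH2+:2]c2c1cc(nn2)-c1n(nc(c1)-c1c2c(ccc1)ccnc2)CC)<-[P:1](c1ccccc1)(c1ccccc1)c1ccccc1`. At one end lies an isoquinoline, joined through a ring carbon to a pyrazole with an ethyl group on nitrogen; the pyrazole is joined in turn to a pyridazine. That pyridazine carries the amino nitrogen N2 and, on the adjoining ring carbon, the alkyne C5-C4, with a methyl group on C4. Au3 sits side-on on this alkyne. The origin of both energies and geometries is a neural network potential, OrbMol v2. At the start Au3 carries triphenylphosphine. The step is the attack of an ortho heteroatom on an aryl alkyne bound to gold. In the drawing C4-N2 forms, and Au3-C4 breaks, closing a five-membered ring of C5, C4, N2 and the pyridazine carbons that carry them. The system holds a single positive charge, and the counterion was left out.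

The drawing leaves the shape of the path open. How far has N2 come at the saddle point, and how much of the hold on C4 remains there? At the transition state C4-N2 is 2.31 Å, at the end 1.53 Å. At the saddle point Au3-C4 stands at 2.95 Å; it is 2.32 Å at the start and 3.21 Å at the end. Does Au3 settle onto C5 alone as the ring closes? Au3-C5 is 2.27 Å at the start, 2.11 Å at the saddle and 2.07 Å at the end. At the saddle point the angle Au3-C5-C4 comes to 120°; it is 77° at the start and 140° at the end. What becomes of the alkyne, and of the angle at Au3? C5-C4 moves from 1.22 Å through 1.26 Å at the transition state to 1.34 Å, and the angle P1-Au3-C5 is 163° at the saddle point and 162° at the end.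

OrbMol v2 was fitted to ωB97M-V/def2-TZVPD; a small network trained at that level on like steps corrected its electronic energies. What does the step cost, and where does it end? Barriers are counted from the starting form, as gas-phase electronic energy. The path demands a climb of 16.7 kcal/mol to the saddle point. The path was followed from a single starting conformer. The step ends 1.8 kcal/mol below its start, and the end form faces an activation barrier of 18.5 kcal/mol for the way back. Zero-point energy is left out of the electronic energies.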